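What do I read off this step, atom by atom, from the two molecules on the left to the one on the right?

Let us take it slowly and begin with the groups on the reacting atoms, reading them from the drawing: `FC(F)(F)[C:6]#[CH:7].C[B:3](Cl)[Cl:4]>>C[B:3](Cl)/[CH:7]=[C:6](/C(F)(F)F)[Cl:4]`. As drawn, from left to right, this step is a haloboration of an alkyne, boron and the halogen adding to one side over four centres.

On the left stand two molecules. The first is a terminal alkyne, three carbons long: its triple bond joins C6 and C7, C6 bears the trifluoromethyl group and C7 bears a single hydrogen. The second is a small boron compound in which B3 carries a methyl group and two chlorine atoms; Cl4 is the labelled one of that pair. On the right stands one molecule, a substituted alkene with a boron group at one end of its double bond.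

Now the bonds. Two are new on the product side: C7-B3 forms between the alkyne carbon with the hydrogen and the boron, and C6-Cl4 forms between the carbon with the trifluoromethyl group and the chlorine. One bond is gone: B3-Cl4 breaks, and that chlorine is no longer on boron. C7-C6, a triple bond on the left, is drawn as a double bond on the right. The drawing places B3 and Cl4 on the same side of that double bond, with the trifluoromethyl group across from B3.

Throughout this class two molecules become one; everything here is at B3LYP-D3(BJ)/def2-SVP in the gas phase, the geometries and harmonic frequencies too; each reaction energy is the difference between the separate, relaxed molecules of the two sides: what the product side has, less what the reactant side has. This step's reaction energy: -23.3 kcal/mol in electronic energy, -20.5 kcal/mol with zero-point energy; the correction is +2.8 kcal/mol. The correction is a change in zero-point energy, the energy that every vibration keeps even at absolute zero: where two molecules join, part of their translation and rotation turns into new vibrations, which add to the product side's zero-point energy. Taking every class together, over 22,029 computed steps in which two molecules become one, none larger than 28 non-hydrogen atoms, the correction has a median of +4.5 kcal/mol, and four in five lie between +3.4 kcal/mol and +5.6 kcal/mol; without a class to go by, the estimate is the electronic reaction energy plus 4.5 kcal/mol, give or take 1.1 kcal/mol. That margin comes from the classes counted, most of them cycloadditions, and holds less often outside them. Within the class, over 62 counted steps, the correction has its median at +2.7 kcal/mol; +2.4 kcal/mol to +3.1 kcal/mol holds four of five; this step's own correction lies inside that range. For a further step of the class: add 2.7 kcal/mol to its electronic reaction energy to obtain the one with zero-point energy; margin 0.4 kcal/mol, as far as that range reaches from the median; the two margins come from how far the corrections scatter; the error of the level itself is in neither. Worked on this step, the rule by the count of molecules gives -18.8 kcal/mol; computed: -20.5 kcal/mol; 1.7 kcal/mol apart, outside the count's margin of 1.1 kcal/mol. Worked with the class's median, -23.3 kcal/mol plus 2.7 kcal/mol comes to -20.6 kcal/mol, 0.1 kcal/mol from the computed -20.5 kcal/mol, inside the class's margin of 0.4 kcal/mol; the nearer estimate is the class's.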